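Which groups sit on or next to the reacting atoms of `O=[C:5]=[C:8](Cl)Cl.FC(F)(F)[C:1]#[CH:9]>>O=[C:5]1[C:8](Cl)(Cl)[CH:9]=[C:1]1C(F)(F)F`?

As drawn, from left to right, this step is a [2+2] cycloaddition of a ketene with an alkyne to a cyclobutenone.

On the left stands the ketene `O=[C:5]=[C:8](Cl)Cl`. Its C5 carries the oxygen of the carbonyl group, and its C8 bears two chlorine atoms; C8-C5 is drawn as a double bond. Beside it stands the alkyne `[CH:9]#[C:1]C(F)(F)F`, whose triple bond C1-C9 is terminal. C1 bears the trifluoromethyl group and C9 bears one hydrogen, and these two different ends are the reacting atoms of the alkyne.

Which bonds are new on the product side? Two bonds form. C8-C9 joins the chlorine-bearing carbon of the ketene to the hydrogen-bearing end of the alkyne, and C5-C1 joins the carbonyl carbon to the end that bears the trifluoromethyl group. The four carbons C5, C8, C9 and C1 now close a ring in the one product molecule, `O=C1C(C(F)(F)F)=CC1(Cl)Cl`.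

Which bonds are gone? No bond between two atoms breaks outright in the drawing. C8-C5 drops to a single bond, and C1-C9 drops from a triple to a double bond, the one carbon-carbon double bond of the product.

Throughout this class two molecules become one; geometries, harmonic frequencies and energies are all computed at B3LYP-D3(BJ)/def2-SVP in the gas phase; both reaction energies are taken between the separate, relaxed molecules of the two sides, the reactant side's energy being taken off the product side's; 298.15 K, every species an ideal gas at 1 atm.

This step has an electronic reaction energy of -58.2 kcal/mol; in free energy it stands at -42.8 kcal/mol: a correction of +15.4 kcal/mol.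

Two molecules end as one, so free motion has turned into vibration: the entropy term alone comes to +12.8 kcal/mol; zero-point energy and thermal enthalpy make up the other +2.6 kcal/mol of the correction.

Over 22,021 computed steps of every class in which two molecules become one (up to 28 non-hydrogen atoms), the median correction is +18.1 kcal/mol, four in five from +16.1 kcal/mol to +19.7 kcal/mol; so a step of no known class is estimated by its electronic reaction energy plus 18.1 kcal/mol, with 2.0 kcal/mol as the margin. That margin comes from the classes counted, most of them cycloadditions, and does not hold for every class: many steps that join two molecules add only about 15 kcal/mol.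

Within the class, over 76 counted steps, the correction has its median at +15.9 kcal/mol; +15.0 kcal/mol to +17.3 kcal/mol holds four of five; this step lies inside that range.

Knowing the class sharpens the estimate: add 15.9 kcal/mol to the electronic reaction energy of a further step to reach the one in free energy, margin 1.4 kcal/mol, that range's farthest reach from its median; neither margin says how accurate a reaction energy is at this level: each measures the spread of the correction.

On this step, by the count of molecules alone, -58.2 kcal/mol plus 18.1 kcal/mol gives -40.1 kcal/mol, 2.7 kcal/mol from the computed -42.8 kcal/mol: outside the count's margin of 2.0 kcal/mol.

By the class's median, -58.2 kcal/mol plus 15.9 kcal/mol, the estimate for this step is -42.3 kcal/mol: a gap of 0.5 kcal/mol to the computed -42.8 kcal/mol, inside the class's margin of 1.4 kcal/mol; here the class's rule comes nearer.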